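The groups on the reacting atoms can be read off the reaction as drawn: `[BH3-:5][NH3+:7].C/[N:8]=[CH:1]/c1cccc(F)c1>>[BH2:5][NH2:7].C[NH:8][CH2:1]c1cccc(F)c1`. The left side holds two molecules. In the amine borane `[BH3-:5][NH3+:7]`, B5 bears three hydrogens, H5 among them, and is bonded to N7, which also bears three hydrogens, H7 among them. B5 carries a formal negative charge and N7 a formal positive charge. In the imine `C/[N:8]=[CH:1]/c1cccc(F)c1`, C1 and N8 are joined by a double bond. N8 bears a methyl group. C1 bears one hydrogen and a six-membered benzene ring, and that ring has a fluorine atom in the meta position relative to C1. As drawn, from left to right, this step is a transfer of two hydrogens from an amine borane to an imine.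

H5 and H7 sit on the neighbouring atoms B5 and N7 of the amine borane, and their new partners, C1 and N8, are neighbours in the imine. Two bonds break and two bonds form. On the boron side, B5-H5 breaks and H5-C1 forms, which places the boron-bound hydrogen on the imine carbon. On the nitrogen side, H7-N7 breaks and H7-N8 forms, which places the nitrogen-bound hydrogen on the imine nitrogen. C1-N8 drops to a single bond. The methyl group, the benzene ring and its fluorine atom are untouched in the drawn change, as are the remaining two hydrogens on B5 and the remaining two on N7. The products are again two molecules. In the amine `C[NH:8][CH2:1]c1cccc(F)c1`, C1 now bears two hydrogens and N8 bears one. In `[BH2:5][NH2:7]`, B5 and N7 each bear two hydrogens, remain bonded to each other and carry no formal charge.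

Counted from the separated molecules; in this class two molecules meet at the saddle point; all at B3LYP-D3(BJ)/def2-SVP, geometries and harmonic frequencies too, as ideal gases at 298.15 K and 1 atm each. A Gibbs free energy of activation adds to the electronic barrier the changes in zero-point energy, thermal enthalpy and, times minus the temperature, entropy. In electronic energy 6.9 kcal/mol, in free energy 16.0 kcal/mol: this reaction's correction comes to +9.1 kcal/mol. Two molecules become one unit at the saddle point, so free motion turns into vibration: the entropy term alone comes to +11.7 kcal/mol. In the 51 reactions counted for this class the median correction is +10.0 kcal/mol, four in five from +9.1 kcal/mol to +11.7 kcal/mol; here it lies at the lower end of that range. A margin of 1.7 kcal/mol around the electronic barrier plus 10.0 kcal/mol took in at least four in five of these reactions: keep it for a further reaction. Here: 16.9 kcal/mol by the sum, 16.0 kcal/mol by the calculation: 0.9 kcal/mol apart, inside the margin. B3LYP-D3(BJ)/def2-SVP puts this step's electronic barrier too low: on the same geometries ωB97M-V/def2-TZVP gives 14.0 kcal/mol.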